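Only two connections change in `C[C@]1(c2ccccc2)C[C@@H:8]2[CH:2]=[CH:5][C@H:3]1[C:1](=O)[O:7]2>>O=[C:1]=[O:7].C[C@]1(c2ccccc2)C[CH:8]=[CH:2][CH:5]=[CH:3]1`: C3-C1 and C8-O7 both break. The step drawn here, read from left to right, is a retro-Diels-Alder loss of carbon dioxide from the bicyclic adduct of a 2-pyrone and an alkene.

Now read the drawing. The carbonyl carbon C1 and the ring oxygen O7 make up a two-atom bridge, with C1 attached to C3 and O7 attached to C8. With both links cut, that bridge leaves as carbon dioxide, and O7-C1 rises to a double bond. In the carbon ring left behind, C5-C2 drops to a single bond, while C3-C5 and C2-C8 each rise to a double bond, so one ring alkene becomes a pair of conjugated double bonds in `C[C@@]1(c2ccccc2)[CH:3]=[CH:5][CH:2]=[CH:8]C1`. The neighbours of the two ends differ as well: C3 sits next to the quaternary carbon that carries the methyl and phenyl groups, and C8 sits next to the ring methylene group.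

That leaves several open questions. Does the bridge leave in a single passage, or does the path stop at an intermediate with one link still in place? If it is a single passage, which bond gives way first, the carbon-carbon one or the carbon-oxygen one? Which end of C8-O7 takes up the electrons as the bond stretches?

The path has a single stage, and the calculation locates a saddle point with a single imaginary frequency of 497i cm-1. The path starts with a C3-C1 distance of 1.53 Å at the reactant end of the path and a C8-O7 distance of 1.45 Å. The optimised structure has lengths of 1.78 Å for C3-C1 and 2.21 Å for C8-O7 at the transition state.

By bond order is meant the Wiberg bond order in the IAO basis, by charge the IAO charge, at B3LYP-D3(BJ)/def2-SVP. How far has each bond come? The bond order of C3-C1 at the transition state, 0.61, is larger than that of C8-O7, 0.26. C3-C1 stands at 35% of its change in bond order at the transition state, and C8-O7 stands at 71% of its change in bond order. Along the path C3-C1 lags behind C8-O7, and the transition state is central. Inside the ring, the transition state has a bond order of 1.25 for C3-C5 at the transition state, a bond order of 1.43 for C2-C8 and a bond order of 1.45 for C5-C2.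

On the oxygen side of the stretching bond, the path runs from O7 with a charge of -0.34 e at the reactant end of the path to O7 with a charge of -0.44 e at the transition state. On the carbon side, it runs from C8 with a charge of 0.08 e at the reactant end of the path to C8 with a charge of 0.06 e at the transition state.

How high is the pass, and where does the step end? Unless the sentence names something else, read every energy as free energy (low modes after Grimme, 1 atm) at ωB97M-V/def2-TZVP on geometries from B3LYP-D3(BJ)/def2-SVP in the gas phase and every barrier as measured from the reactant at its lowest located minimum. The calculation gives a barrier of 35.2 kcal/mol at ωB97M-V/def2-TZVP//B3LYP-D3(BJ)/def2-SVP in the gas phase, in free energy (low modes after Grimme, 1 atm), above the reactant at its lowest located minimum. Carbon dioxide and the ring product stand at the end of the step, with a reaction energy of -18.3 kcal/mol at ωB97M-V/def2-TZVP//B3LYP-D3(BJ)/def2-SVP in the gas phase, in free energy (low modes after Grimme, 1 atm), between the separate, relaxed molecules of the two sides.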